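On the left of the arrow, `C[N+:1](=[CH2:3])[N-:5]C(=O)C(F)(F)F` has N1 carrying a methyl group and a methylene end, C3, while N5 next to it bears the trifluoroacetyl group. Its partner `C/[CH:6]=[CH:7]/CO` carries a methyl group on C6 and a hydroxymethyl group on C7. The whole step reads `C[N+:1](=[CH2:3])[N-:5]C(=O)C(F)(F)F.C/[CH:6]=[CH:7]/CO>>C[N:1]1[CH2:3][C@@H:6](C)[C@H:7](CO)[N:5]1C(=O)C(F)(F)F`. As drawn, from left to right, this step is a 1,3-dipolar cycloaddition of an azomethine imine to an alkene. C3-C6 and N5-C7 form as new bonds, while C3-N1 and C6-C7 each drop to a single bond. The product `C[C@@H]1CN(C)N(C(=O)C(F)(F)F)[C@H]1CO` is drawn with a five-membered ring.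

The forecaster reasoned that the trifluoroacetyl group pulled electron density from N5. It pictured the alkene donating into an electron-poor dipole. With only alkyl-type substituents that alkene should be a weak donor. That should keep the barrier from being very low. For the reaction energy, the forecaster reasoned that trading two pi bonds for two sigma bonds would run downhill. It expected the lost delocalization of the acyl-stabilized dipole to take back some of that gain. Eclipsing in the new ring should take back some more.

For the energies, unless something else is named, an energy here is an electronic energy at ωB97M-V/def2-TZVP on geometries from B3LYP-D3(BJ)/def2-SVP in the gas phase and a barrier is counted from the separated molecules. The calculation gives a barrier that comes to 8.5 kcal/mol above the separated molecules, in electronic energy at ωB97M-V/def2-TZVP//B3LYP-D3(BJ)/def2-SVP in the gas phase. The blind forecast of 16.0 kcal/mol for the barrier in electronic energy above the separated molecules at ωB97M-V/def2-TZVP//B3LYP-D3(BJ)/def2-SVP in the gas phase proved 7.5 kcal/mol too high.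

That is the bare electronic figure. Zero-point energy comes next, with a barrier that comes to 10.5 kcal/mol above the separated molecules, in electronic energy with zero-point energy at ωB97M-V/def2-TZVP//B3LYP-D3(BJ)/def2-SVP in the gas phase. Enthalpy brings a barrier that comes to 9.7 kcal/mol above the separated molecules, in enthalpy at ωB97M-V/def2-TZVP//B3LYP-D3(BJ)/def2-SVP in the gas phase. Free energy then brings a barrier that comes to 25.1 kcal/mol above the separated molecules, in free energy (harmonic, 1 atm) at ωB97M-V/def2-TZVP//B3LYP-D3(BJ)/def2-SVP in the gas phase.

The treatment of low modes after Grimme gives each vibration an entropy between that of a harmonic oscillator and that of a free rotor, closer to the rotor the softer the vibration, while zero-point energy and enthalpy stay harmonic. Treated this way, the saddle point has a barrier that comes to 25.1 kcal/mol above the separated molecules, in free energy (low modes after Grimme, 1 atm) at ωB97M-V/def2-TZVP//B3LYP-D3(BJ)/def2-SVP in the gas phase. A change of standard state gives a barrier that comes to 23.2 kcal/mol above the separated molecules, in free energy (harmonic, 1 M) at ωB97M-V/def2-TZVP//B3LYP-D3(BJ)/def2-SVP in the gas phase. The low-mode version of that count gives a barrier that comes to 23.3 kcal/mol above the separated molecules, in free energy (low modes after Grimme, 1 M) at ωB97M-V/def2-TZVP//B3LYP-D3(BJ)/def2-SVP in the gas phase.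

Every number up to here starts from the separated molecules. The two partners also form a complex, and from there the calculation has a barrier that comes to 14.7 kcal/mol above the complex of the two partners, in electronic energy at ωB97M-V/def2-TZVP//B3LYP-D3(BJ)/def2-SVP in the gas phase. The same zero in free energy yields a barrier that comes to 17.2 kcal/mol above the complex of the two partners, in free energy (low modes after Grimme, 1 atm) at ωB97M-V/def2-TZVP//B3LYP-D3(BJ)/def2-SVP in the gas phase.

How far apart do the two zeros lie? Counted from the complex of the two partners the barrier in electronic energy at B3LYP-D3(BJ)/def2-SVP in the gas phase is 11.5 kcal/mol higher than counted from the separated molecules. The depth of the complex is no sharp number here: in a double-zeta basis close partners borrow each other's basis functions, and that lowers both the complex and the transition state by a few kcal/mol against the separated molecules.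

Now the place where the step leads. The step brings a reaction energy of -36.5 kcal/mol between the minima at the two ends of the path, in electronic energy at ωB97M-V/def2-TZVP//B3LYP-D3(BJ)/def2-SVP in the gas phase. The geometry method shows a reaction energy of -31.5 kcal/mol between the minima at the two ends of the path, in electronic energy at B3LYP-D3(BJ)/def2-SVP in the gas phase. Another count yields a reaction energy of -49.3 kcal/mol between the separate, relaxed molecules of the two sides, in electronic energy at ωB97M-V/def2-TZVP//B3LYP-D3(BJ)/def2-SVP in the gas phase. The blind forecast of -38.0 kcal/mol for the reaction energy in electronic energy between the separate, relaxed molecules of the two sides at ωB97M-V/def2-TZVP//B3LYP-D3(BJ)/def2-SVP in the gas phase proved 11.3 kcal/mol too high.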